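`COC(=O)[C:2](C(=O)OC)=[N+:9]=[N-:7].c1cc([C:6]#[CH:8])co1`

Five atoms form the ring in which the bonds change: C2, N9, N7, C8 and C6. Take nothing on trust and start from the drawing itself: `COC(=O)[C:2](C(=O)OC)=[N+:9]=[N-:7].c1cc([C:6]#[CH:8])co1>>COC(=O)[C:2]1(C(=O)OC)[N:9]=[N:7][CH:8]=[C:6]1c1ccoc1`.

As drawn, from left to right, this step is a 1,3-dipolar cycloaddition of a diazo compound to an alkyne.

On the left stands the diazo partner, `COC(=O)[C:2](=[N+:9]=[N-:7])C(=O)OC`. C2 carries two ester groups and a double bond to N9, N9 bears the formal plus charge, and N7, the terminal nitrogen, bears the formal minus charge. Beside it stands the alkyne `[CH:8]#[C:6]c1ccoc1`: C6 carries the furan ring, C8 carries the hydrogen, and the two share a triple bond. The drawing demands two new bonds, C2-C6 and N7-C8. C2 meets the carbon with the furan ring, and N7 meets the carbon with the hydrogen. On the right, in `COC(=O)[C:2]1(C(=O)OC)[N:9]=[N:7][CH:8]=[C:6]1c1ccoc1`, C2 keeps both ester groups and has a single bond to N9, C6-C8 is a double bond, and a nitrogen-nitrogen double bond links N9 and N7. N9 stays bonded to N7 on both sides of the arrow, and C8 keeps its hydrogen. The ring as drawn has five atoms, and every one of them is one of the five named above.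

Drawings carry no energies and no bond orders, so the calculation has to be asked for both. What follows is electronic energy at B3LYP-D3(BJ)/def2-SVP in the gas phase, with each barrier counted from the complex of the two partners, wherever nothing else is named. By bond order is meant the Wiberg bond order in the IAO basis.

Where does the transition state lie? The transition state is reached at 36% of the stretch of the path in which the bonds change. And what do C2-C6 and N7-C8 measure at that point? Once 36% of the stretch of the path in which the bonds change lies behind, the electronic energy at B3LYP-D3(BJ)/def2-SVP in the gas phase has come to 26.8 kcal/mol above the complex of the two partners; C2-C6 measures 2.37 Å (bond order 0.25), N7-C8 measures 2.00 Å (0.42).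

How high is that climb, and what does a second level make of it? The calculation finds a 26.8 kcal/mol barrier above the complex of the two partners, in electronic energy at B3LYP-D3(BJ)/def2-SVP in the gas phase. Beside it stands a 31.2 kcal/mol barrier above the complex of the two partners, in electronic energy at ωB97M-V/def2-TZVP//B3LYP-D3(BJ)/def2-SVP in the gas phase.

Early or late, then? Early or late is judged here by the bond orders: on average the two forming bonds have come 31% of their way at the transition state (early under 40%, late over 60%), which makes it early; the place on the way, in per cent of the stretch, is a second measure. The path runs in one stage.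

What do C2-C6 and N7-C8 show near the close of the stretch? Once 98% of the stretch of the path in which the bonds change lies behind, the electronic energy at B3LYP-D3(BJ)/def2-SVP in the gas phase has come to 16.7 kcal/mol below the complex of the two partners; C2-C6 measures 1.59 Å (bond order 0.91), N7-C8 measures 1.44 Å (1.09).

The path goes on beyond the point at 98% of that stretch: the energy there is still 14.7 kcal/mol above the minimum at the product end of the path. For the step the calculation gives a reaction energy that comes to -31.4 kcal/mol between the minima at the two ends of the path, in electronic energy at B3LYP-D3(BJ)/def2-SVP in the gas phase.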